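Which bonds have to change in this step, `[CH3:4][OH:9].C[C@H](Br)[CH:1]=[O:8]>>[CH2:4]=[O:9].C[C@H](Br)[CH2:1][OH:8]`, and what can be said of its barrier?

As drawn, from left to right, this step is an uncatalysed transfer of two hydrogens from an alcohol to a carbonyl group.

The bonds to make are H4-C1 and H9-O8, and the bonds to break are H4-C4 and O9-H9. The alcohol is methanol: C4 is a methyl carbon bearing H4 and two further hydrogens, and O9 bears H9. The carbonyl partner is an aldehyde: C1 bears one hydrogen and is double-bonded to O8, and its other neighbour is a stereocentre carrying bromine, a methyl group and a hydrogen. In the products, C1 bears the former H4 and O8 bears the former H9. C1-O8 drops to a single bond, and the aldehyde has become a primary alcohol with bromine on the neighbouring carbon. C4-O9 rises to a double bond, and methanol has become formaldehyde.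

The two barriers told here count from the separated molecules; in this class two molecules meet at the saddle point; all at B3LYP-D3(BJ)/def2-SVP in the gas phase, the geometries and harmonic frequencies too. A barrier with zero-point energy is the electronic barrier plus the change in the energy that vibrations retain at absolute zero. A correction of -2.3 kcal/mol leads from this step's barrier of 20.9 kcal/mol in electronic energy to 18.6 kcal/mol with zero-point energy. 131 steps counted for the class: a median correction of -2.4 kcal/mol, four in five between -2.9 kcal/mol and -2.0 kcal/mol; this step's correction lies inside that range. With 2.4 kcal/mol taken off, the electronic barrier met the barrier with zero-point energy within 0.5 kcal/mol in at least four of five counted steps; the same serves for a further step of the class. The rule's answer for this step is 18.5 kcal/mol, the calculated barrier 18.6 kcal/mol; they part by 0.1 kcal/mol: inside the margin.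

How often such an estimate holds was counted on some computed cases of the class; for further cases it may hold less often.

This step's electronic barrier is better taken from ωB97M-V/def2-TZVP, which on the same geometries gives 29.0 kcal/mol.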